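`CC(=O)/[CH:4]=[CH:5]/[CH2:9][CH2:3]/[CH:8]=[CH:1]/C`

Let us put the bonds on the board and only then talk about energy. One bond has to be made, C1-C4, and one has to be given up, C3-C9. Around them four others shift. C8-C3 rises to a double bond and so does C9-C5. C1-C8 drops to a single bond, and C5-C4 drops to a single bond as well.

Here is the starting material with its labels, `CC(=O)/[CH:4]=[CH:5]/[CH2:9][CH2:3]/[CH:8]=[CH:1]/C`. We read it from the left: an acetyl group sits on C4, C4 is doubly bonded to C5, then come the two methylene carbons C9 and C3, then the second alkene made of C8 and C1, and C1 carries a methyl group. Here is where we are going, `CC(=O)[C@H:4]([C@@H:1](C)[CH:8]=[CH2:3])[CH:5]=[CH2:9]`. Now C4 and C1 are both stereocentres and are joined to each other. C4 keeps the acetyl group and bears a vinyl group made of C5 and C9. C1 keeps its methyl group and bears the other vinyl group, made of C8 and C3.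

If we trace the reacting atoms around, C1, C4, C5, C9, C3, C8 and back to C1, we get a ring of six atoms at the transition state, and the calculation has it as a chair, with the acetyl carbonyl s-cis to the reacting C5-C4 double bond.

What do we want to know? Where along the path does the transition state lie? How far has each of the two sigma bonds come at a given point? How high is the top?

Two conventions go up in the corner of the board. On the bookkeeping of bonds, charges are IAO charges and bond orders are Wiberg bond orders in the IAO basis. On energies, what follows is electronic energy at B3LYP-D3(BJ)/def2-SVP in the gas phase wherever nothing else is named, with each barrier counted from the minimum at the reactant end of the path.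

Now we walk from the reactant end. We keep our eyes on the two distances that matter, the gap between C1 and C4 and the length of the methylene link between C3 and C9. In the calculation, at 3% of the stretch of the path in which the bonds change the electronic energy at B3LYP-D3(BJ)/def2-SVP in the gas phase is 11.1 kcal/mol above the minimum at the reactant end of the path, with C1-C4 at 2.57 Å (bond order 0.05), C3-C9 at 1.62 Å (0.92).

Next we ask each of the two bonds separately where its own midpoint falls. For the one being made, C1-C4 reaches half of its change at 54% of the stretch of the path in which the bonds change. For the one being given up, C3-C9 reaches half of its change at 41% of that stretch.

And the top of the hill, where is it? On the same scale, the transition state lies at 50% of that stretch. As a verdict on its character, judged by how far the bond changes have come, the transition state is central. As for the profile as a whole, the path has a single stage.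

How high is it? The path's own answer is a barrier in electronic energy above the minimum at the reactant end of the path at B3LYP-D3(BJ)/def2-SVP in the gas phase that comes to 32.9 kcal/mol. On the same geometries, the second method yields a barrier in electronic energy above the minimum at the reactant end of the path at ωB97M-V/def2-TZVP//B3LYP-D3(BJ)/def2-SVP in the gas phase that comes to 38.5 kcal/mol.

We finish on the product side of the top, again watching the same two distances. There, at 73% of the stretch of the path in which the bonds change the electronic energy at B3LYP-D3(BJ)/def2-SVP in the gas phase is 26.2 kcal/mol above the minimum at the reactant end of the path, with C1-C4 at 1.88 Å (bond order 0.72), C3-C9 at 2.48 Å (0.12).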